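In `CC(C)(C)O[C:6]1=[CH:8][C:10](=[O:1])[C:7](=[O:2])[N:5]1C>>CC(C)(C)O/[C:6](=[N:5]\C)[CH:8]=[C:10]=[O:1].[C-:7]#[O+:2]`, the bonds that have to break are N5-C7 and C7-C10. Between atoms not already bonded, none has to be made. As drawn, from left to right, this step is a loss of carbon monoxide from a pyrrole-2,3-dione to an imidoylketene.

What is the starting molecule? The reactant `C[N:5]1[C:7](=[O:2])[C:10](=[O:1])[CH:8]=[C:6]1OC(C)(C)C` is a five-membered ring of N5, C6, C8, C10 and C7. C10 carries O1 and C7 carries O2, each as a carbonyl oxygen, and these two carbonyl carbons are neighbours in the ring. N5 bears a methyl group, C6 a tert-butoxy group and C8 one hydrogen. C6 and C8 share the carbon-carbon double bond of the ring.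

What leaves? C7 is cut from both of its ring partners and departs with O2 as `[C-:7]#[O+:2]`, drawn with a triple bond, a negative formal charge on C7 and a positive one on O2.

What remains? The ring is open, and the chain `C/[N:5]=[C:6](/[CH:8]=[C:10]=[O:1])OC(C)(C)C` runs from N5 through C6 and C8 to C10. In this chain, N5-C6 rises to a double bond. C8-C6 drops to a single bond. C10-C8 rises to a double bond, and C10 ends the chain with double bonds to both C8 and O1.

A barrier is counted from the reactant at its lowest located minimum; every structure stays as optimised in the gas phase; a solvent model changes the energy alone; the barriers told here are electronic energies, all at B3LYP-D3(BJ)/def2-SVP. In the gas phase this step's barrier is 47.0 kcal/mol; in a conductor-like polarizable continuum model of toluene it is 50.4 kcal/mol, and the shift is +3.4 kcal/mol. Among the steps counted for the class, 245 in all, this change of medium moves the barrier by +2.8 kcal/mol in the median; +2.1 kcal/mol to +3.2 kcal/mol covers eight of ten steps; this step is one of the counted; it lies above that span. Should a further step of the class come up, its barrier in the gas phase plus 2.8 kcal/mol stands for the one in the conductor-like model of toluene; the margin that goes with the estimate is 0.7 kcal/mol, the farthest that the span runs from its median; the margin is as wide as the shift scatters in the class and says nothing of a model's accuracy. Taking this step as the case, 47.0 kcal/mol plus 2.8 kcal/mol is 49.8 kcal/mol; the calculation in the conductor-like model of toluene gives 50.4 kcal/mol; the two lie 0.6 kcal/mol apart, inside the margin; without the 2.8 kcal/mol of the rule the gap is 3.4 kcal/mol; the margin goes by the span's longer side, so a step past the end that lies nearer the median may still be inside it.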